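`C[N+:9]([B-:1](F)(F)[CH2:4][CH:5]=[CH2:3])=[CH2:6]>>C[N:9]([B:1](F)F)[CH2:6][CH2:3][CH:5]=[CH2:4]`

`CC(C)[N+:9]([B-:1](F)(F)[CH2:4][CH:5]=[CH2:3])=[CH2:6]>>CC(C)[N:9]([B:1](F)F)[CH2:6][CH2:3][CH:5]=[CH2:4]`

Each of the two reactions drawn here, read from left to right, is a transfer of the allyl group from boron to the imine carbon within the adduct of an allylborane with an imine, over a ring of six, giving an aminoborane.

The single change: the group on N9, methyl in the methyl member, isopropyl in the isopropyl member. Now the rest of the drawing, which covers both. Each reactant is an adduct with a formal positive charge on N9 and a formal negative charge on B1. B1 carries two fluorines and the allyl chain, attached through C4, with its double bond between C5 and C3. N9 is bonded to B1 and double-bonded to C6, a methylene end. In both members, C3-C6 forms and C4-B1 breaks. C5-C4 rises to a double bond, while C3-C5 and N9-C6 each drop to a single bond. C3, C5, C4, B1, N9 and C6 are the ring of six at the transition state, a boat. Note where the changed group sits: on N9, a member of that ring. N9 holds neither the bond that forms nor the bond that breaks, but it sits right next to C6 and to B1, which do. Each product is an uncharged aminoborane. N9 keeps its group and its bond to B1, which is left with the two fluorines, and C6 heads a four-carbon chain running through C3 and C5 to C4.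

No lower barrier is named where the two lie within 1.0 kcal/mol; each structure is optimised at B3LYP-D3(BJ)/def2-SVP, and the harmonic frequencies are computed on it at the same level; all barriers here come from one level, B3LYP-D3(BJ)/def2-SVP, in the gas phase; either member's barrier starts from the reactant at its lowest located minimum; to get the zero-point-corrected energy, the harmonic vibrations' zero-point energy is added to the electronic energy.

For the methyl member the barrier in electronic energy is 11.4 kcal/mol, for the isopropyl member it is 12.5 kcal/mol, a gap of 1.1 kcal/mol with the methyl member as the lower.

The methyl member comes to a barrier of 11.6 kcal/mol in the zero-point-corrected energy, the isopropyl member to one of 12.8 kcal/mol; between the two lies a gap of 1.2 kcal/mol, the methyl member being the lower.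

With the change of the kind of energy the methyl member's barrier moves by +0.2 kcal/mol and the isopropyl member's by +0.3 kcal/mol: the gap (the isopropyl member's barrier less the methyl member's) goes from +1.1 kcal/mol to +1.2 kcal/mol and so moves by 0.1 kcal/mol.

Over 101 counted pairs, made of 97 reactions of this class, 0.3 kcal/mol is the median size of a barrier's move and 0.1 kcal/mol that of a gap's; eight of ten gaps move by 0.2 kcal/mol or less; counted over the 71 pairs whose gap is called in electronic energy: the same order in the zero-point-corrected energy in 69, the other order in none, too close to call in 2; this pair is one of those counted.

As for a further pair of this class, the gap in electronic energy carries over to the zero-point-corrected energy as it is, within 0.2 kcal/mol in eight cases of ten; against a gap's 0.1 kcal/mol, a barrier's own median move is 0.3 kcal/mol: twice as much or more; what is counted is what the change of the kind of energy does to a pair's gap, not the error of the harmonic treatment.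

The gap of this pair moves by 0.1 kcal/mol, which lies within the 0.2 kcal/mol that covers eight cases of ten; the methyl member has the lower barrier in electronic energy and in the zero-point-corrected energy alike: the order holds.

How often such an estimate holds was counted on some computed cases of the class; for further cases it may hold less often.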